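What sits at the reacting atoms? You can read it off the drawing: `C[N:8]=[C:2]=[N:4]C.Fc1c(F)c(F)c([C:6](=[O:9])[OH:3])c(F)c1F>>C[NH:8]/[C:2](=[N:4]/C)[O:9][C:6](c1c(F)c(F)c(F)c(F)c1F)=[O:3]`. As drawn, from left to right, this step is an addition of a carboxylic acid to a carbodiimide over a ring of six, giving the O-acylisourea.

Start with the left side. One molecule is the carbodiimide: C2 stands in the middle, bonded to N8 and N4, and each of those two nitrogens carries one methyl group. The other is the carboxylic acid, pentafluorobenzoic acid. Its C6 carries O9, drawn as the carbonyl oxygen, and O3, which bears H3. The third neighbour of C6 is a ring carbon, and the ring holds five fluorine atoms, one on each of its other carbons.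

What stands on the right? You find one molecule, the O-acylisourea. Its C2 is bonded to N8, N4 and O9. N8 carries its methyl group and the former H3, N4 carries its methyl group, and O9 links C2 to C6. C6 also holds O3 and the pentafluorophenyl group.

Which bonds are new? Two of them: N8-H3 forms and C2-O9 forms. Which bond is gone? O3-H3 breaks, and H3 passes from O3 to N8. What happens to the drawn double bonds? N8-C2 drops to a single bond. At C6, you see the two oxygens trade places: O9-C6 drops to a single bond, and C6-O3 rises to a double bond.

Each reaction energy is taken between the separate, relaxed molecules of the two sides; electronic energies in the gas phase are used throughout; both levels are run on one set of geometries, from B3LYP-D3(BJ)/def2-SVP. From B3LYP/def2-SVP to B3LYP-D3(BJ)/def2-SVP this step's reaction energy goes from -16.0 kcal/mol to -21.4 kcal/mol; that is a shift of -5.4 kcal/mol. For this class (49 counted steps), the shift has its median at -5.4 kcal/mol; -6.6 kcal/mol to -4.8 kcal/mol holds eight of ten; this step, one of those counted, lies inside that span. On a further step of the class, take 5.4 kcal/mol off the value at B3LYP/def2-SVP, and the result estimates its reaction energy at B3LYP-D3(BJ)/def2-SVP, allowing 1.2 kcal/mol, as far as that span reaches from the median; it is the shift's spread that the margin measures: how near either level comes to the true value is another matter. Worked on this step, -16.0 kcal/mol less 5.4 kcal/mol makes -21.4 kcal/mol: the value at B3LYP-D3(BJ)/def2-SVP, to the tenth.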